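Notes to self on the acyl shift in `C[C:3](=O)[N:7](O)[N:8]=[O:6]`. Start with what sits where. C3 is the acetyl carbonyl carbon: it carries a methyl group, its own carbonyl oxygen, and N7. N7 holds three things: C3, a hydroxyl group, and N8. N8 is the nitroso nitrogen, double-bonded to O6, and O6 has no other neighbour. The product is `CC(=O)O/N=N/O`, with labels `C[C:3](=O)[O:6]/[N:8]=[N:7]/O`. Reading one drawing against the other: C3-O6 forms, N7-C3 breaks. The acetyl group therefore moves from N7 to O6, along the N7, N8, O6 chain. In the drawings N7-N8 rises to a double bond and N8-O6 drops to a single bond. The hydroxyl group stays on N7 and the methyl stays on C3 throughout.

At the saddle point the reacting atoms C3, N7, N8 and O6 form a ring of four atoms. The saddle point and the minima on both sides were optimised at B3LYP-D3(BJ)/def2-SVP; every other level is a single point on those geometries.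

Questions to keep open while reading the numbers. How high is the climb for an acyl group passing through a four-atom ring? How much does that number move when the level changes? Where does the product end sit against the reactant end?

Convention for what comes next: unless something else is named, an energy here is an electronic energy at B3LYP-D3(BJ)/def2-SVP in the gas phase, and a barrier is counted from the minimum at the reactant end of the path.

For the climb at the geometry's own level, the calculation gives a barrier in electronic energy above the minimum at the reactant end of the path at B3LYP-D3(BJ)/def2-SVP in the gas phase that comes to 23.8 kcal/mol. For the two ends of the path it gives a -9.1 kcal/mol reaction energy in electronic energy between the minima at the two ends of the path at B3LYP-D3(BJ)/def2-SVP in the gas phase.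

Next level by name. The calculation gives a barrier in electronic energy above the minimum at the reactant end of the path at M06-2X/def2-TZVP//B3LYP-D3(BJ)/def2-SVP in the gas phase that comes to 25.8 kcal/mol. Against the geometry's own level, going from B3LYP-D3(BJ)/def2-SVP to M06-2X/def2-TZVP//B3LYP-D3(BJ)/def2-SVP, in electronic energy in the gas phase, raises the barrier, counted from the minimum at the reactant end of the path, by 2.0 kcal/mol. For the two ends, the same level gives a -13.7 kcal/mol reaction energy in electronic energy between the minima at the two ends of the path at M06-2X/def2-TZVP//B3LYP-D3(BJ)/def2-SVP in the gas phase.

Then the third level. Here the calculation gives a barrier in electronic energy above the minimum at the reactant end of the path at ωB97M-V/def2-TZVP//B3LYP-D3(BJ)/def2-SVP in the gas phase that comes to 23.1 kcal/mol. For the two ends it gives a -13.9 kcal/mol reaction energy in electronic energy between the minima at the two ends of the path at ωB97M-V/def2-TZVP//B3LYP-D3(BJ)/def2-SVP in the gas phase. As for the shift of the climb, going from B3LYP-D3(BJ)/def2-SVP to ωB97M-V/def2-TZVP//B3LYP-D3(BJ)/def2-SVP, in electronic energy in the gas phase, moves the barrier, counted from the minimum at the reactant end of the path, by 0.7 kcal/mol, which counts as about the same.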